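`COCc1ccc[n:4][c:3]1[N:2]=[N+:9]=[N-:1]`

The reactant is a pyridine ring with two neighbouring substituents. An azide group stands on C3, bound through N2, with N9 in the middle of the chain and N1 at its end. C3 is also bonded to the ring nitrogen N4, and a methoxymethyl group stands on the ring carbon on the other side of C3. The step as drawn is `COCc1ccc[n:4][c:3]1[N:2]=[N+:9]=[N-:1]>>COCc1ccc[n:4]2[c:3]1[n:2][n:9][n:1]2`. As drawn, from left to right, this step is an azide-tetrazole ring closure. N4-N1 forms as the one new bond of the step, and no bond breaks as drawn. C3-N2 gains double-bond character. As drawn, the product carries a five-membered ring fused to the six-membered ring.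

From the structures, the barrier should come from bending the azide out of linearity and bringing N1 within bonding distance of N4. The forecaster reasoned that N4 would be a reluctant donor of its lone pair. It reasoned that the ring would have to accept a positive charge on N4. The forecaster expected little extra cost for turning the azide chain toward N4. The forecaster judged that these costs would set the height of the barrier. For the whole step, the forecaster argued that the fused ring should outweigh the loss of the azide's cumulated bonds. It expected the closed form to lie below the open azide.

How high is the climb? Energies are given in electronic energy at ωB97M-V/def2-TZVP//B3LYP-D3(BJ)/def2-SVP in the gas phase, unless something else is named, and a barrier is counted from the reactant at its lowest located minimum. For this saddle point the calculation yields a barrier in electronic energy above the reactant at its lowest located minimum at ωB97M-V/def2-TZVP//B3LYP-D3(BJ)/def2-SVP in the gas phase that comes to 19.9 kcal/mol. As to that height, the blind forecast of 22.0 kcal/mol for the barrier in electronic energy above the reactant at its lowest located minimum at ωB97M-V/def2-TZVP//B3LYP-D3(BJ)/def2-SVP in the gas phase lies 2.1 kcal/mol over the calculated value.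

The path also starts from a minimum of its own, and from that point the computed climb is a barrier in electronic energy above the minimum at the reactant end of the path at ωB97M-V/def2-TZVP//B3LYP-D3(BJ)/def2-SVP in the gas phase that comes to 19.3 kcal/mol.

The level of theory comes next. Keeping the structures of the saddle point and of the minima on both sides as B3LYP-D3(BJ)/def2-SVP gave them, the barrier in electronic energy above the reactant at its lowest located minimum in the gas phase is 20.0 kcal/mol at B3LYP-D3(BJ)/def2-SVP, 20.1 kcal/mol at B3LYP-D3(BJ)/def2-TZVP, 20.3 kcal/mol at PBE0-D3(BJ)/def2-SVP, 21.2 kcal/mol at ωB97X-D/def2-SVP and 19.9 kcal/mol at ωB97M-V/def2-TZVP. As for the basis set, in electronic energy in the gas phase, the change from B3LYP-D3(BJ)/def2-SVP to B3LYP-D3(BJ)/def2-TZVP//B3LYP-D3(BJ)/def2-SVP moves the barrier, counted from the reactant at its lowest located minimum, by 0.1 kcal/mol, which counts as about the same. Turning to the functional, in electronic energy in the gas phase, the change from B3LYP-D3(BJ)/def2-SVP to PBE0-D3(BJ)/def2-SVP//B3LYP-D3(BJ)/def2-SVP moves the barrier, counted from the reactant at its lowest located minimum, by 0.3 kcal/mol, which counts as about the same. A further functional brings one more comparison: in electronic energy in the gas phase, the change from B3LYP-D3(BJ)/def2-SVP to ωB97X-D/def2-SVP//B3LYP-D3(BJ)/def2-SVP raises the barrier, counted from the reactant at its lowest located minimum, by 1.3 kcal/mol.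

Solvent models come last, two for each of two solvents. Going from the gas phase to a conductor-like polarizable continuum model of acetonitrile at B3LYP-D3(BJ)/def2-SVP, in electronic energy, lowers the barrier, counted from the reactant at its lowest located minimum, by 1.3 kcal/mol. With the other model of that solvent, going from the gas phase to the SMD (solvation model based on density) continuum model of acetonitrile at B3LYP-D3(BJ)/def2-SVP, in electronic energy, lowers the barrier, counted from the reactant at its lowest located minimum, by 1.9 kcal/mol. Turning to the second solvent, going from the gas phase to a conductor-like polarizable continuum model of toluene at B3LYP-D3(BJ)/def2-SVP, in electronic energy, moves the barrier, counted from the reactant at its lowest located minimum, by 0.7 kcal/mol, which counts as about the same. With its other model, going from the gas phase to the SMD (solvation model based on density) continuum model of toluene at B3LYP-D3(BJ)/def2-SVP, in electronic energy, lowers the barrier, counted from the reactant at its lowest located minimum, by 1.2 kcal/mol.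

The step leads to the fused product `COCc1cccn2nnnc12`. The path ends with a -5.6 kcal/mol reaction energy in electronic energy between the minima at the two ends of the path at ωB97M-V/def2-TZVP//B3LYP-D3(BJ)/def2-SVP in the gas phase. The geometry's own level gives a 0.1 kcal/mol reaction energy in electronic energy between the minima at the two ends of the path at B3LYP-D3(BJ)/def2-SVP in the gas phase. The closure also has a -5.8 kcal/mol reaction energy in electronic energy between the separate, relaxed molecules of the two sides at ωB97M-V/def2-TZVP//B3LYP-D3(BJ)/def2-SVP in the gas phase. The blind forecast of -5.0 kcal/mol for the reaction energy in electronic energy between the separate, relaxed molecules of the two sides at ωB97M-V/def2-TZVP//B3LYP-D3(BJ)/def2-SVP in the gas phase lies 0.8 kcal/mol over the calculated value and counts as a hit.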